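`CS[C:6](=[S:1])[O:7][CH2:9][C@@H:3](C)C(F)(F)F`

The ring of reacting atoms at the saddle point of this step has six members, taken around the ring: S1, C6, O7, C9, C3 and H3. The step as drawn is `CS[C:6](=[S:1])[O:7][CH2:9][C@@H:3](C)C(F)(F)F>>CS[C:6]([SH:1])=[O:7].C[C:3](C(F)(F)F)=[CH2:9]`. The step drawn here, read from left to right, is a Chugaev elimination.

The reactant, `CS[C:6](=[S:1])[O:7][CH2:9][C@@H:3](C)C(F)(F)F`, is a single molecule built around the thiocarbonyl carbon C6. Three atoms are attached to C6: the sulfur S1 by a double bond, the oxygen O7 by a single bond, and the sulfur of a methylthio group. S1 is terminal and bears nothing beyond C6. O7 links C6 to C9, a methylene carbon, and C9 is bonded to C3. C3 is a stereocentre with four different attachments: C9, a methyl group, a trifluoromethyl group and the hydrogen H3, the one hydrogen on that carbon.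

Across the equation, H3-C3 breaks, C9-O7 breaks, and H3-S1 forms. Three other bonds change order: C3-C9 rises to a double bond, O7-C6 rises to a double bond, and C6-S1 drops to a single bond. The equation names these six changes and gives no sequence among them. The methylthio group, the methyl group, the trifluoromethyl group and the two hydrogens on C9 appear unchanged on the product side.

One molecule gives two. In `CS[C:6](=[O:7])[SH:1]`, what is new is a carbonyl group at C6 and a thiol hydrogen on S1. In `[CH2:9]=[C:3](C)C(F)(F)F`, what is new is the alkene unit: C3 now bears the methyl and trifluoromethyl groups, C9 is a methylene end, and the stereocentre of the reactant is gone.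

Both barriers count from the reactant at its lowest located minimum, at B3LYP-D3(BJ)/def2-SVP in the gas phase, with geometries and harmonic frequencies of that level; in this class one molecule passes through the saddle point. Zero-point energy is what a molecule's vibrations keep at absolute zero; a barrier takes in its change from starting point to saddle point. In electronic energy 40.6 kcal/mol, with zero-point energy 35.4 kcal/mol: this reaction's correction comes to -5.2 kcal/mol. 109 reactions counted for the class: a median correction of -4.5 kcal/mol, four in five between -5.2 kcal/mol and -3.6 kcal/mol. For a further reaction of the class: its electronic barrier less 4.5 kcal/mol, margin 0.9 kcal/mol: enough in at least four of five counted reactions. Here: 36.1 kcal/mol with the median correction, 35.4 kcal/mol by the calculation: 0.7 kcal/mol apart, inside the margin.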